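I start with the groups on the reacting atoms. `CC/[CH:1]=[CH:3]/[CH:4]=[CH2:9]` carries an ethyl group on C1, and its other end, C9, is a methylene end. C3 and C4 are the two inner carbons. `CC(=O)/[CH:7]=[CH:5]/Cl` carries an acetyl group on C7 and a chlorine on C5. The product is `CC[C@@H:1]1[CH:3]=[CH:4][CH2:9][C@@H:5](Cl)[C@@H:7]1C(C)=O`. The ethyl group stays on C1, the acetyl group stays on C7, and the chlorine stays on C5.

Now I compare the two sides. C9 is joined to C5 and C1 is joined to C7, so two new bonds form, C9-C5 and C1-C7, and a six-membered ring closes. C9-C4 drops to a single bond, C3-C1 drops to a single bond, C5-C7 drops to a single bond, and C4-C3 rises to a double bond.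

As drawn, from left to right, this step is a Diels-Alder reaction.

I fix the geometry next. The saddle point and the minima on both sides were optimised at B3LYP-D3(BJ)/def2-SVP, and every other level here is a single point on those geometries. At the saddle point the shape is endo, and the acetyl group's carbonyl is s-cis to the reacting C5-C7 double bond.

Two questions are open. How high is the barrier? How far does the number differ from level to level?

Unless something else is named, barriers are counted from the separated molecules and given in electronic energy, in the gas phase, at B3LYP-D3(BJ)/def2-SVP. I take the geometry's own level as my reference. The climb to the saddle point comes out as a 9.8 kcal/mol barrier in electronic energy above the separated molecules at B3LYP-D3(BJ)/def2-SVP in the gas phase. For the whole step, the calculation has a reaction energy that comes to -42.2 kcal/mol in electronic energy between the separate, relaxed molecules of the two sides at B3LYP-D3(BJ)/def2-SVP in the gas phase.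

Now I change one thing, the basis set. On those geometries the calculation gives a 9.2 kcal/mol barrier in electronic energy above the separated molecules at B3LYP-D3(BJ)/6-31G(d)//B3LYP-D3(BJ)/def2-SVP in the gas phase. Beside it stands a reaction energy that comes to -42.7 kcal/mol in electronic energy between the separate, relaxed molecules of the two sides at B3LYP-D3(BJ)/6-31G(d)//B3LYP-D3(BJ)/def2-SVP in the gas phase. From B3LYP-D3(BJ)/def2-SVP to B3LYP-D3(BJ)/6-31G(d)//B3LYP-D3(BJ)/def2-SVP the barrier, counted from the separated molecules, moves by 0.6 kcal/mol: the two values count as about the same; both barriers are in electronic energy in the gas phase.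

I keep that basis set and move on to the next level. The saddle point now stands at a 21.4 kcal/mol barrier in electronic energy above the separated molecules at B3LYP/6-31G(d)//B3LYP-D3(BJ)/def2-SVP in the gas phase. The step as a whole shows a reaction energy that comes to -31.4 kcal/mol in electronic energy between the separate, relaxed molecules of the two sides at B3LYP/6-31G(d)//B3LYP-D3(BJ)/def2-SVP in the gas phase. From B3LYP-D3(BJ)/def2-SVP to B3LYP/6-31G(d)//B3LYP-D3(BJ)/def2-SVP the barrier, counted from the separated molecules, rises by 11.6 kcal/mol; both barriers are in electronic energy in the gas phase.

One more level remains on my list. Here the calculation yields a 15.9 kcal/mol barrier in electronic energy above the separated molecules at M06-2X/def2-TZVP//B3LYP-D3(BJ)/def2-SVP in the gas phase. For the whole step I note a reaction energy that comes to -41.8 kcal/mol in electronic energy between the separate, relaxed molecules of the two sides at M06-2X/def2-TZVP//B3LYP-D3(BJ)/def2-SVP in the gas phase. From B3LYP-D3(BJ)/def2-SVP to M06-2X/def2-TZVP//B3LYP-D3(BJ)/def2-SVP the barrier, counted from the separated molecules, rises by 6.1 kcal/mol; both barriers are in electronic energy in the gas phase.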